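A: Start with the groups in `FC(F)(F)[C:6](=[CH2:5])[CH-:3][N+:2]#[C:4]C(F)(F)F>>FC(F)(F)[C:6]1=[CH:3][N:2]=[C:4](C(F)(F)F)[CH2:5]1`. One trifluoromethyl group sits on C4, a second sits on C6, and C3 bears a single hydrogen, with a formal negative charge on C3 and a formal positive charge on N2.
B: And C5?
A: C5 is a bare methylene end, doubly bonded to C6. It carries no substituent of its own.
B: Which bonds have to change?
A: A new bond, C4-C5, closes the ring. C3-C6 rises to a double bond, C6-C5 drops to a single bond and N2-C4 drops from a triple to a double bond. The product as drawn has a ring of five atoms. The step drawn here, read from left to right, is a 1,5-electrocyclisation of a C-vinyl nitrile ylide.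
B: Two things stay open. How far apart are C4 and C5 at the saddle point, and how far have the other bonds moved by then?
A: The optimised structure has C4-C5 at 2.45 Å at the transition state, against C4-C5 at 1.50 Å at the product end of the path.
B: That is the distance. How much bonding is there across that gap?
A: Charges are IAO charges and bond orders are Wiberg bond orders in the IAO basis, at B3LYP-D3(BJ)/def2-SVP. The calculation finds a C4-C5 bond order of 0.31 at the transition state, and C4-C5 has covered 25% of the way to its product bond order.
B: And the bonds along the chain?
A: Those stand at a C3-C6 bond order of 1.29, a C6-C5 bond order of 1.56 and a C3-N2 bond order of 1.43.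
B: Where does the saddle point lie between the two ends, and does anything interrupt the path?
A: The transition state is early, and the path has a single stage. The structure carries a single imaginary frequency of 365i cm-1.
B: What happens to the charges on the two carbons that join? Does either of them shift on the way to the saddle point?
A: C4 has -0.08 e on C4 at the reactant end of the path and -0.01 e on C4 at the transition state. For C5 the calculation has -0.26 e on C5 at the reactant end of the path and -0.28 e on C5 at the transition state.
B: How high is the climb?
A: Unless something else is named, barriers are counted from the minimum at the reactant end of the path and given in electronic energy with zero-point energy, in the gas phase, at ωB97X-D/def2-TZVP//B3LYP-D3(BJ)/def2-SVP. This step has a barrier that comes to 14.1 kcal/mol above the minimum at the reactant end of the path, in electronic energy with zero-point energy at ωB97X-D/def2-TZVP//B3LYP-D3(BJ)/def2-SVP in the gas phase.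
B: And where does the step end?
A: In the ring, with a reaction energy of -48.5 kcal/mol between the minima at the two ends of the path, in electronic energy with zero-point energy at ωB97X-D/def2-TZVP//B3LYP-D3(BJ)/def2-SVP in the gas phase.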